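For the step `N#Cc1ccc([C@H:7]2[CH2:2][CH:3]=[N:6]2)cc1>>N#Cc1ccc(/[CH:7]=[N:6]/[CH:3]=[CH2:2])cc1`, which bonds change, and how far along its path does the saddle point lie among the steps of its class?

The bond C2-C7 has to break, and it is the one bond in this step that is lost outright. C2-C3 rises to a double bond. N6-C7 rises to a double bond. C3-N6 drops to a single bond. No link forms between atoms that were unconnected: the four atoms stay joined in one chain, running from C2 to C3 to N6 to C7.

The step drawn here, read from left to right, is a four-electron ring opening of a 1-azetine.

The reactant `N#Cc1ccc([C@H:7]2[CH2:2][CH:3]=[N:6]2)cc1` is a four-membered ring of three carbon atoms and one nitrogen atom, and it holds one carbon-nitrogen double bond. Going round the ring, C7 is bonded to C2, C2 to C3, C3 to N6 by the double bond, and N6 back to C7. C7 is the saturated ring carbon next to nitrogen. It carries one hydrogen and an aryl group, and it is the one stereocentre of the reactant. That aryl group is a benzene ring with a cyano group para to the bond to C7. C2 is a methylene group, with two hydrogens and no other substituent. C3 carries one hydrogen. N6 carries neither hydrogen nor substituent, and its neighbours are C3 and C7 alone.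

The product `[CH2:2]=[CH:3]/[N:6]=[CH:7]/c1ccc(C#N)cc1` is open-chain, with no ring left at these four atoms. The aryl group stands on C7, C7 is double-bonded to N6, N6 is single-bonded to C3, and C3 is double-bonded to C2. C2 ends the chain as a terminal methylene group, and C2 and C3 make up a vinyl group on the nitrogen. C7 still bears its hydrogen and the aryl group, but it is no longer a stereocentre: it is now the carbon of an imine, drawn with the aryl group and C3 on opposite sides of the double bond. The benzene ring and the cyano group are the same on both sides of the arrow.

Energies are electronic, at B3LYP-D3(BJ)/def2-SVP in the gas phase, counted from the minimum at the reactant end of the path; how far a bond has come means the share made of its change in Wiberg bond order between the path's two ends. This step's barrier is 26.4 kcal/mol and its reaction energy -12.7 kcal/mol. The saddle point has C2-C7 at 2.10 Å (bond order 0.57). There the breaking bond has come 44% of its way; in its class, 284 steps computed alike, the median is 46% and eight of ten lie between 44% and 50%: this step lies at the lower edge of that span, within a point of its end. Up to a reaction energy of -6.2 kcal/mol, their median, these steps make up the more downhill half, with saddle points at a median of 45%; the other half at 47%: in this class the bonds have come less far at the saddle points of the more downhill steps; this step is of the more downhill half. The 87 classes computed alike, cut in three by their median reaction energies: in the most downhill third (-107.9 kcal/mol to -31.5 kcal/mol) the classes' saddle points lie at a median of 27%, in the middle third at 39%, in the third at the uphill end (-9.5 kcal/mol to +39.7 kcal/mol) at 51%; this step's class, at -6.2 kcal/mol, is of the last third; for related steps textbooks know this direction, the more downhill the earlier the saddle point, as the Hammond postulate. On a next step of this step's class allow for 4 points to either side of the class's median: eight of ten or more of its steps lie within that; less far the more downhill that next step is.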